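The alcohol `FC(F)[CH2:5][OH:4]` has a difluoromethyl group on C5, and that carbon also bears H5 and O4, with H4 on O4. In the ketone `CC(C)C[C:2](C(F)(F)F)=[O:1]`, C2 carries a trifluoromethyl group and an isobutyl group and is double-bonded to O1.

What changes between the two sides? The whole step as drawn is `FC(F)[CH2:5][OH:4].CC(C)C[C:2](C(F)(F)F)=[O:1]>>FC(F)[CH:5]=[O:4].CC(C)C[C@H:2](C(F)(F)F)[OH:1]`. As drawn, from left to right, this step is an uncatalysed transfer of two hydrogens from an alcohol to a carbonyl group. In the drawn structures, H5-C2 and H4-O1 form, H5-C5 and O4-H4 break, C5-O4 rises to a double bond and C2-O1 drops to a single bond.

What would the structures lead one to expect? The forecaster reasoned that the trifluoromethyl group on C2 should make that carbon strongly electrophilic and ease hydride delivery. It reasoned that the difluoromethyl group on C5 should make H5 a poorer hydride and push the barrier back up. The forecaster judged neutral double transfers to be intrinsically costly. It expected a barrier below that of a plain alcohol and ketone pair. The forecaster reasoned that the destabilised trifluoromethyl ketone should outweigh the penalty of forming a fluorinated aldehyde. It expected a downhill step.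

How high is the saddle point? Unless the sentence names something else, read every energy as electronic energy at ωB97M-V/def2-TZVP on geometries from B3LYP-D3(BJ)/def2-SVP in the gas phase and every barrier as measured from the separated molecules. The calculation gives a barrier of 32.5 kcal/mol at ωB97M-V/def2-TZVP//B3LYP-D3(BJ)/def2-SVP in the gas phase, in electronic energy, above the separated molecules. The blind forecast of 36.0 kcal/mol for the barrier in electronic energy above the separated molecules at ωB97M-V/def2-TZVP//B3LYP-D3(BJ)/def2-SVP in the gas phase came out 3.5 kcal/mol too high.

What happens to that barrier in the other kinds of energy? Zero-point energy comes in first, with a barrier of 29.4 kcal/mol at ωB97M-V/def2-TZVP//B3LYP-D3(BJ)/def2-SVP in the gas phase, in electronic energy with zero-point energy, above the separated molecules. Enthalpy is the next kind, at a barrier of 28.8 kcal/mol at ωB97M-V/def2-TZVP//B3LYP-D3(BJ)/def2-SVP in the gas phase, in enthalpy, above the separated molecules.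

The free energy of activation is the difference in Gibbs free energy between the transition state and the separated molecules in their standard state. For this step the calculation finds a barrier of 42.7 kcal/mol at ωB97M-V/def2-TZVP//B3LYP-D3(BJ)/def2-SVP in the gas phase, in free energy (harmonic, 1 atm), above the separated molecules. The treatment of the low modes is the next choice, and it leaves a barrier of 43.5 kcal/mol at ωB97M-V/def2-TZVP//B3LYP-D3(BJ)/def2-SVP in the gas phase, in free energy (low modes after Grimme, 1 atm), above the separated molecules.

The standard state remains to be settled. The harmonic treatment then comes to a barrier of 40.8 kcal/mol at ωB97M-V/def2-TZVP//B3LYP-D3(BJ)/def2-SVP in the gas phase, in free energy (harmonic, 1 M), above the separated molecules. Its counterpart with the low modes after Grimme is a barrier of 41.6 kcal/mol at ωB97M-V/def2-TZVP//B3LYP-D3(BJ)/def2-SVP in the gas phase, in free energy (low modes after Grimme, 1 M), above the separated molecules.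

Where does the step lead? The path ends with a 4.1 kcal/mol reaction energy at ωB97M-V/def2-TZVP//B3LYP-D3(BJ)/def2-SVP in the gas phase, in electronic energy, between the minima at the two ends of the path. The geometry level has a 3.8 kcal/mol reaction energy at B3LYP-D3(BJ)/def2-SVP in the gas phase, in electronic energy, between the minima at the two ends of the path. The relaxed molecules show a 4.0 kcal/mol reaction energy at ωB97M-V/def2-TZVP//B3LYP-D3(BJ)/def2-SVP in the gas phase, in electronic energy, between the separate, relaxed molecules of the two sides. The blind forecast of -4.0 kcal/mol for the reaction energy in electronic energy between the separate, relaxed molecules of the two sides at ωB97M-V/def2-TZVP//B3LYP-D3(BJ)/def2-SVP in the gas phase came out 8.0 kcal/mol too low.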